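Which bonds change in the step `N[C:3](N)=[N:5]O.C[C:1](N)=[O:2]>>C[C:1]1(N)[O:2][C:3](N)(N)[N:5]1O`, how high is its barrier, and how far is that barrier corrected? The bonds change in a ring of four atoms at the saddle point: C1, O2, C3 and N5. The steps of one class all share one pattern of changing bonds between the same elements; in this step a carbon-nitrogen bond forms, a carbon-oxygen bond forms, a carbon-nitrogen double bond becomes a single bond and a carbon-oxygen double bond becomes a single bond; the members are steps that start from two molecules, taken from a public data set and computed anew. Of a structure only the changing bonds, and which of them have an atom in common, decide on membership; 9 non-hydrogen atoms is the largest member's size. The hydroxyguanidine `N[C:3](N)=[N:5]O` brings C3, which carries two amino groups and a double bond to N5; N5 carries a hydroxyl group. The acetamide `C[C:1](N)=[O:2]` brings C1, which carries a methyl group, an amino group and a double bond to O2. Each new bond links an atom of one molecule to an atom of the other. C1-N5 forms between the carbonyl carbon of the acetamide and the nitrogen with the hydroxyl group. O2-C3 forms between the carbonyl oxygen and the carbon with the two amino groups. C1-O2 drops to a single bond, and C3-N5 drops to a single bond. C1 and C3 each have three neighbours in the reactants and four in the product. The product `C[C:1]1(N)[O:2][C:3](N)(N)[N:5]1O` is new by its four-membered ring: C1 now bears the methyl group and an amino group beside O2 and N5, C3 bears two amino groups beside O2 and N5, N5 bears its hydroxyl group, and O2 stands between C1 and C3. The two barriers are taken from the separated molecules; one level serves throughout, B3LYP-D3(BJ)/def2-SVP in the gas phase, for geometries and harmonic frequencies too; in this class two molecules meet at the saddle point. Zero-point energy is what a molecule's vibrations keep at absolute zero; a barrier takes in its change from starting point to saddle point. The electronic barrier of this step, 34.5 kcal/mol, becomes 35.5 kcal/mol with zero-point energy: the correction amounts to +1.0 kcal/mol. Among 46 steps of this class the correction runs from +0.9 kcal/mol to +2.3 kcal/mol in four cases of five, with +1.6 kcal/mol as its median; the step told here lies inside that range. To estimate a further step of this class, add 1.6 kcal/mol to its electronic barrier and expect to be within 0.7 kcal/mol, as for at least four in five counted steps. Here: 36.1 kcal/mol by the sum, 35.5 kcal/mol by the calculation: 0.6 kcal/mol apart, inside the margin.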